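Student: How close can somebody come to this transition state from the drawn structures alone, before any calculation has been looked at?

Let us begin with what the forecaster could see. It had the reactant `CC(C)N(C)NO`, the two products `C[CH-]/[N+](C)=N\O` and `C`, and the list of the bonds that change. It saw no energy, no length and no bond order. The labelled reaction is `C[N:7]([NH:3]O)[CH:9](C)[CH3:5]>>C/[N+:7](=[N:3]/O)[CH-:9]C.[CH4:5]`.

Read the drawing with me. N3 carries a hydroxyl group and the hydrogen H3. N3 is bonded to N7, which carries a methyl group and the carbon C9. C9 in turn carries two methyl groups, and one of them is C5. In the step, N3-H3 breaks, C9-C5 breaks, and C5-H3 forms, so H3 and C5 leave as methane. What remains is drawn with a double bond between the two nitrogen atoms, a positive formal charge on N7 and a negative formal charge on C9.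

Now the reasoning from these structures. The forecaster reasoned that expelling methane by cutting a carbon-carbon single bond should be costly. It reasoned that the new bond from carbon to hydrogen would only partly pay for the two bonds that are given up. The forecaster judged the charge-separated product to be much poorer in stability than the reactant. It thought that the hydroxyl group on N3 and the methyl group on N7 would do next to nothing for the developing charges. From this it expected a barrier above what pericyclic reactions usually need. The forecaster argued that a strong carbon-carbon bond and a costly product should put the transition state late. It therefore expected the carbon-carbon bond to be clearly stretched there and the bond from nitrogen to hydrogen to be considerably elongated.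

Then comes the optimised geometry. For the carbon-carbon bond, the path starts with C9-C5 at 1.54 Å at the reactant end of the path, and the saddle point has C9-C5 at 2.46 Å at the transition state. The forecast of 2.15 Å for C9-C5 came out 0.31 Å too short. The next bond to ask about is the one that gives up the hydrogen. It begins as N3-H3 at 1.02 Å at the reactant end of the path and the saddle point shows N3-H3 at 1.27 Å at the transition state. On this length, the forecast of 1.40 Å for N3-H3 came out 0.13 Å too long, which counts as a hit. The bond that takes the hydrogen up appears as C5-H3 at 1.44 Å, and in the finished methane as C5-H3 at 1.10 Å at the product end of the path.

How far has each bond come, counted in bond order and not in length? A word on the bookkeeping: the charges are IAO charges and the bond orders are of Wiberg's kind, in the IAO basis, at B3LYP-D3(BJ)/def2-SVP. In the computed structure, C9-C5 has made 66% of its change in bond order at the transition state, while N3-H3 has made 46% of its change in bond order. For the bond to the departing methyl carbon, C5-H3 has made 46% of its change in bond order. Over all of them, on average the three forming and breaking bonds stand at 52% of their change in bond order. As to where the saddle point lies between the two ends, the blind forecast that the transition state would be late does not hold: this is a central transition state.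

What remains is the height of the climb. The convention comes before the number: what follows is electronic energy at ωB97M-V/def2-TZVP on geometries from B3LYP-D3(BJ)/def2-SVP in the gas phase wherever nothing else is named, with each barrier counted from the minimum at the reactant end of the path. With another functional on the same geometries, the calculation gives a 74.1 kcal/mol barrier in electronic energy above the minimum at the reactant end of the path at M06-2X/def2-TZVP//B3LYP-D3(BJ)/def2-SVP in the gas phase. Next to it stands a 74.3 kcal/mol barrier in electronic energy above the minimum at the reactant end of the path at ωB97M-V/def2-TZVP//B3LYP-D3(BJ)/def2-SVP in the gas phase. Against that number, the blind forecast of 72.0 kcal/mol for the barrier in electronic energy above the minimum at the reactant end of the path at ωB97M-V/def2-TZVP//B3LYP-D3(BJ)/def2-SVP in the gas phase came out 2.3 kcal/mol too low.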